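On seeing `Cc1c2nc(CCC)n(Cc3ccc(O[CH:2][c:4]4c(Cl)cccc4Cl)cc3)c2ncc1.[CH:5](C#N)=[CH2:1]>>c1(ccc(cc1)O[C@H:2]([c:4]1c(Cl)cccc1Cl)[CH2:1][CH:5]C#N)Cn1c2nccc(C)c2nc1CCC`, the forecaster pictured a carbon radical at C2 adding to the unsubstituted end C1 of the alkene. The change drawn is an attack of a carbon radical on an alkene with an acceptor group. In the drawing, C2 is bound to the aryloxy oxygen and to C4 of the dichlorophenyl ring. On the acrylonitrile, C5 carries the cyano group and C1 is the bare methylene end. For a synthetic chemist, the two things to check are the height of the barrier and the length of the new bond at the saddle point.

The forecaster reasoned that the oxygen on C2 would feed electrons into the radical centre and that this should suit the cyano-bearing alkene. That match should ease the addition. The aryl ring would normally spread the spin and slow the addition. The forecaster expected the two ortho chlorines to twist that ring partly out of conjugation, and that should help as well. Against this, the forecaster argued that the groups on C2 would hinder the approach of the alkene. Contact between the two partners was expected to add to the apparent barrier, since part of that binding should be lost at the saddle point. From these effects the forecaster inferred a figure for the barrier. The forecaster reasoned that an easy addition of a stabilised radical should have an early transition state with a long C2-C1 bond.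

Next come the calculated values. Both energies and geometries rest on OrbMol v2, a neural network potential. Numbers mean gas-phase electronic energy, counted from the complex of the two partners. The reaction as a whole comes with a reaction energy of -13.4 kcal/mol, from start to end of the path. The climb to the transition state comes out as a barrier of 10.9 kcal/mol. The blind guess of 9.0 kcal/mol for the barrier was 1.9 kcal/mol too low. Just one starting conformer and arrangement of the partners was followed.

Now the geometry. Reading the drawing, C2-C1 forms and C1-C5 becomes a single bond. In the alkene unit, the calculation finds C1-C5 measuring 1.33 Å at the start of the path, C1-C5 measuring 1.37 Å in the transition state and C1-C5 measuring 1.49 Å at the end of the path. On the aryl side of the radical carbon, the optimised structures show C2-C4 at 1.40 Å at the path's start, C2-C4 measuring 1.45 Å in the transition structure and C2-C4 measuring 1.51 Å at the product end of the path. The new bond appears with C2-C1 measuring 1.55 Å at the end of the path and C2-C1 measuring 2.19 Å at the saddle. The guess of 2.27 Å for C2-C1 ended up 0.08 Å too long. The potential was built to copy ωB97M-V with def2-TZVPD.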